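Start at the reactant end of the path, before any bond has started to change, with the reaction as drawn: `O=[C:1]=[CH:5]F.COC(=O)OC[CH:3]=[O:8]>>COC(=O)OC[C@H:3]1[C@H:5](F)[C:1](=O)[O:8]1`. As drawn, from left to right, this step is a [2+2] cycloaddition of a ketene with a carbonyl compound to a beta-lactone.

The ketene is `O=[C:1]=[CH:5]F`. Its central carbon, C1, is doubly bonded on one side to an oxygen atom that carries no label and on the other side to C5. These two neighbours are all that C1 bears. C5 is the terminal carbon of the ketene and bears one fluorine atom and one hydrogen atom, which places the halogen directly on a reacting atom. The carbonyl compound is `COC(=O)OC[CH:3]=[O:8]`, an aldehyde. Its carbonyl carbon, C3, is doubly bonded to O8 and bears one hydrogen atom and a methylene group. That methylene group is bonded through an oxygen atom to a carbonate carbon, and this carbon carries a doubly bonded oxygen atom and a methoxy group. The side chain on C3 is therefore a methyl carbonate linked through one methylene carbon. None of its atoms is labelled, and its bonds are the same on both sides of the reaction as drawn.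

Four labelled atoms take part: C1 and C5 from the ketene, C3 and O8 from the aldehyde. Two bonds form. The new bond C5-C3 joins the fluorine-bearing carbon to the carbon with the side chain. The new bond C1-O8 joins the central carbon of the ketene to the aldehyde oxygen. No bond breaks outright. C5-C1 drops to a single bond, and C3-O8 drops to a single bond. The oxygen atom that C1 bore in the ketene stays doubly bonded to C1.

The product is `COC(=O)OC[C@H:3]1[C@H:5](F)[C:1](=O)[O:8]1`. Its four-membered ring runs from C3 to C5, from C5 to C1, from C1 to O8 and from O8 back to C3. In this ring, C1 is a carbonyl carbon, C5 bears the fluorine atom and a hydrogen atom, and C3 bears a hydrogen atom and the side chain. O8 bears nothing beyond its two ring neighbours. The fluorine atom and the side chain stand on adjacent ring carbons, and C3 and C5 are both drawn as stereocentres.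

Counted from the complex of the two partners, the energies are electronic, at B3LYP-D3(BJ)/def2-SVP in the gas phase; how far a bond has come is measured by the share made of its change in Wiberg bond order from end to end of the path. The step has a barrier of 15.4 kcal/mol and a reaction energy of -37.7 kcal/mol. At the saddle point C5-C3 measures 2.37 Å (bond order 0.25) and C1-O8 measures 1.86 Å (bond order 0.37). 31%: so far, on the mean, the two forming bonds have come at the saddle point; over 342 steps of the class, computed alike, the median is 34%, and the middle eight tenths run from 29% to 41%: this step lies inside that span. Up to a reaction energy of -30.7 kcal/mol, their median, these steps make up the more downhill half, with saddle points at a median of 32%; the other half at 36%: 4 points apart, the more downhill half the less far along, but step by step the tie is weak (a correlation of +0.33 between reaction energy and progress; under +0.50): in this class the two halves do not part clearly; this step is of the more downhill half. Its class beside two others computed alike, in the order of their median reaction energies; each gives that median and the median of how far the bonds have come at the saddle points: a 1,3-dipolar cycloaddition of a diazo compound to an alkyne, 233 steps: -44.0 kcal/mol, 27%; this step's class, 342 steps: -30.7 kcal/mol, 34%; a [2+2] cycloreversion of a beta-lactam to an alkene and an isocyanate, 34 steps: +13.8 kcal/mol, 66%. Within 7 points of the median of this step's class: there lie eight of ten or more of its steps, and so much a next step of the class has to allow for.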